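`CC/[C:3](=[N:9]\C)[O:8][c:2]1ccccc1`

Three groups sit at the reacting atoms on the left of this step: an ethyl group on C3, a methyl group on N9, and a phenyl ring held to O8 through its ring carbon C2: `CC/[C:3](=[N:9]\C)[O:8][c:2]1ccccc1>>CC[C:3]([N:9](C)[c:2]1ccccc1)=[O:8]`. As drawn, from left to right, this step is a Chapman rearrangement.

The molecule on the left is an imidate, neutral and with no charge on any atom as drawn. C3 is joined to O8 by a single bond and to N9 by a double bond, and the atoms C2, O8, C3 and N9 form an unbranched chain through the middle of the molecule. The molecule on the right is an amide of the same atom count, also neutral, with a carbonyl group at C3 and a nitrogen, N9, bonded to three carbons: C3, C2 and the methyl carbon. The new bond on the product side is C2-N9, between the ring carbon and the nitrogen. The bond that is gone is C2-O8. O8 and N9 are both bonded to C3, so C2 passes between two neighbours of one carbon. O8-C3 rises to a double bond. C3-N9 drops to a single bond.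

A reaction energy is the difference between the reactant and the product, each at its lowest located minimum; the comparison is of electronic energies in the gas phase; one set of geometries, optimised at B3LYP-D3(BJ)/def2-SVP, serves both levels. From B3LYP/def2-SVP to B3LYP-D3(BJ)/def2-SVP this step's reaction energy goes from -20.1 kcal/mol to -22.1 kcal/mol: a shift of -2.0 kcal/mol. Within the class, over 151 counted steps, the shift has its median at -2.4 kcal/mol; -3.4 kcal/mol to -1.7 kcal/mol holds eight of ten; this step, one of those counted, lies inside that span. For a further step of this class, the estimate of the reaction energy at B3LYP-D3(BJ)/def2-SVP is the value at B3LYP/def2-SVP less 2.4 kcal/mol, usually to within 1.0 kcal/mol (how far that span reaches from its median); it is the shift's spread that the margin measures: how near either level comes to the true value is another matter. For this step the rule yields -20.1 kcal/mol less 2.4 kcal/mol, that is -22.5 kcal/mol, against -22.1 kcal/mol at B3LYP-D3(BJ)/def2-SVP; the two values lie 0.4 kcal/mol apart, inside the margin.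

How often such an estimate holds was counted on some computed cases of the class; for further cases it may hold less often.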